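Start with what sits on the reacting atoms in `COC(=O)C[N+:3]([BH-:5](C)C)=[C:4](C)C>>COC(=O)C[N:3]([B:5](C)C)[CH:4](C)C`: you see two methyl groups and H5 on B5, two methyl groups on C4, and on N3 a methylene group whose other bond goes to the carbonyl carbon of a methyl ester. The step drawn here, read from left to right, is a hydride shift from boron to carbon in the Lewis adduct of a borane and an imine. The step starts from the Lewis adduct of the borane and the imine, and the B-N bond stays; the saddle point and the path are computed here for that adduct alone, in the gas phase. What is the molecule on the left? It is overall neutral and carries two formal charges, a plus on N3 and a minus on B5. N3 has three partners, namely B5, C4 and the methylene carbon, and its link to C4 is drawn as a double bond. B5 has four single bonds, which go to N3, to H5 and to its two methyl groups. And what do you find on the right? There stands an aminoborane with no formal charges, in which B5 has three partners: N3 and its two methyl groups. C4 now holds the former H5 as well as its two methyl groups and N3, which makes it the central carbon of an isopropyl group on nitrogen. Which bonds differ between the two sides? H5-C4 is new on the product side and B5-H5 is gone, as H5 passes from B5 to C4. C4-N3 drops to a single bond. Only the level of the energy changes: the geometries are those of B3LYP-D3(BJ)/def2-SVP; all energies are electronic energies in the gas phase; reaction energies are differences between the reactant and the product, each at its lowest located minimum. From B3LYP-D3(BJ)/def2-SVP to B3LYP-D3(BJ)/def2-TZVP this step's reaction energy goes from -30.6 kcal/mol to -29.1 kcal/mol, a shift of +1.5 kcal/mol. Among the 90 steps counted for this class, the median shift is +1.3 kcal/mol, with eight of ten between +0.9 kcal/mol and +1.6 kcal/mol; this step is among those counted and lies inside that span. Given a further step of the class, the class's rule gives its reaction energy at B3LYP-D3(BJ)/def2-TZVP as the one at B3LYP-D3(BJ)/def2-SVP plus 1.3 kcal/mol; the margin is 0.4 kcal/mol, as far as that span reaches from the median; it is the shift's spread that the margin measures: how near either level comes to the true value is another matter. On this step: -30.6 kcal/mol plus 1.3 kcal/mol gives -29.3 kcal/mol; the value computed at B3LYP-D3(BJ)/def2-TZVP is -29.1 kcal/mol, a gap of 0.2 kcal/mol, inside the margin.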